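`CC(=O)O[C:7]1=[CH:10][CH:8]=[C:9](C)[CH2:2][S:5](=O)(=O)[CH2:6]1`

What changes, bond by bond, in this step, and what barrier does it carry?

Sulfur S5 carries two oxo groups and stands between two methylene carbons, C2 and C6, in the step as drawn: `CC(=O)O[C:7]1=[CH:10][CH:8]=[C:9](C)[CH2:2][S:5](=O)(=O)[CH2:6]1>>CC(=O)O[C:7](/[CH:10]=[CH:8]\[C:9](C)=[CH2:2])=[CH2:6].O=[S:5]=O`. As drawn, from left to right, this step is a cheletropic loss of sulfur dioxide from a 2,7-dihydrothiepine 1,1-dioxide to a hexa-1,3,5-triene whose middle double bond is cis along the chain.

On the other side of C2 stands C9, which bears a methyl group and is double-bonded to C8. On the other side of C6 stands C7, which bears the acetoxy group through its oxygen and is double-bonded to C10. A single bond joins C8 and C10, and that closes a ring of seven atoms, six carbons and S5. C2-S5 breaks and C6-S5 breaks in the same step, and S5 leaves with its two oxygens as `O=S=O`. C2 and C6 become the methylene ends of the chain in `[CH2:2]=[C:9](C)/[CH:8]=[CH:10]\[C:7](=[CH2:6])OC(C)=O`. C2-C9 rises to a double bond, and C7-C6 rises to a double bond. C9-C8 drops to a single bond and C10-C7 drops to a single bond, while C8-C10 rises to a double bond.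

The level is B3LYP-D3(BJ)/def2-SVP throughout, and the kind of energy is electronic; the geometries are those optimised in the gas phase, and a solvent model enters by single-point energies on them; as its zero a barrier has the reactant at its lowest located minimum. For this step a barrier of 19.1 kcal/mol in the gas phase stands beside one of 19.4 kcal/mol in a conductor-like polarizable continuum model of toluene, a shift of +0.3 kcal/mol with the change of medium. In the class as counted, 137 steps, a median shift of +0.6 kcal/mol is found, and a span of +0.1 kcal/mol to +0.8 kcal/mol for eight of ten; this step belongs to those counted and lies within that span. With a further step of the class in view, to get the barrier in the conductor-like model of toluene, add 0.6 kcal/mol to the one in the gas phase, the margin being 0.5 kcal/mol, the farthest that the span runs from its median; such a margin leaves the continuum model's own error aside; at 0.5 kcal/mol the margin is over half of the median's 0.6 kcal/mol: the rule says which way the barrier shifts rather than how far. Taking this step as the case, 19.1 kcal/mol plus 0.6 kcal/mol is 19.7 kcal/mol; computed in the conductor-like model of toluene, the barrier is 19.4 kcal/mol, a distance of 0.3 kcal/mol, inside the margin; with nothing added the gap would be the same, 0.3 kcal/mol. B3LYP-D3(BJ)/def2-SVP puts this step's gas-phase barrier too low: on the same geometries ωB97M-V/def2-TZVP gives 35.8 kcal/mol.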